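In `CNC(=O)/[CH:7]=[CH:4]/[O:3][CH2:5][CH:6]=[CH2:2]` the oxygen O3 joins two unsaturated fragments. On one side it is bonded to the vinylic carbon C4, whose double-bond partner C7 carries the N-methyl amide group. On the other side it is bonded to the methylene carbon C5 of an allyl group, which continues through C6 to the terminal methylene carbon C2. The chain C7, C4, O3, C5, C6, C2 therefore has a double bond at each end and the oxygen in between. In the product `CNC(=O)[C@@H:7]([CH2:2][CH:6]=[CH2:5])[CH:4]=[O:3]` C7 is a stereocentre that bears the amide group, the aldehyde carbon C4 and the new allyl chain attached through C2. Reading one structure against the other, C7-C2 forms and O3-C5 breaks. C4-O3 rises to a double bond and C5-C6 rises to a double bond. C7-C4 drops to a single bond and C6-C2 drops to a single bond. At the saddle point the reacting atoms form a ring of six atoms in a chair shape, with the amide carbonyl group s-cis to the reacting C7-C4 double bond. The saddle point and the minima on both sides were optimised at B3LYP-D3(BJ)/def2-SVP in the gas phase; every other level is a single point on those geometries. How high is the barrier at the level of the geometries, and what does each other level give for it? A convention is needed for the energies: unless something else is named, an energy here is an electronic energy at B3LYP-D3(BJ)/def2-SVP in the gas phase, and a barrier is counted from the reactant at its lowest located minimum. The optimisation level itself yields a 28.4 kcal/mol barrier in electronic energy above the reactant at its lowest located minimum at B3LYP-D3(BJ)/def2-SVP in the gas phase, and for the whole step it yields a reaction energy in electronic energy between the separate, relaxed molecules of the two sides at B3LYP-D3(BJ)/def2-SVP in the gas phase that comes to -14.1 kcal/mol. The other levels are taken by name, beginning with this one: in electronic energy in the gas phase, the change from B3LYP-D3(BJ)/def2-SVP to PBE0-D3(BJ)/def2-TZVP//B3LYP-D3(BJ)/def2-SVP raises the barrier, counted from the reactant at its lowest located minimum, by 1.3 kcal/mol. With the next pair of levels, in electronic energy in the gas phase, the change from B3LYP-D3(BJ)/def2-SVP to M06-2X/6-31G(d)//B3LYP-D3(BJ)/def2-SVP raises the barrier, counted from the reactant at its lowest located minimum, by 5.4 kcal/mol. For its partner, in electronic energy in the gas phase, the change from B3LYP-D3(BJ)/def2-SVP to M06-2X/6-311+G(d,p)//B3LYP-D3(BJ)/def2-SVP raises the barrier, counted from the reactant at its lowest located minimum, by 4.7 kcal/mol. Two levels remain, and for one of them in electronic energy in the gas phase, the change from B3LYP-D3(BJ)/def2-SVP to ωB97X-D/6-311+G(d,p)//B3LYP-D3(BJ)/def2-SVP raises the barrier, counted from the reactant at its lowest located minimum, by 3.9 kcal/mol. For the other, in electronic energy in the gas phase, the change from B3LYP-D3(BJ)/def2-SVP to ωB97X-D/def2-TZVP//B3LYP-D3(BJ)/def2-SVP raises the barrier, counted from the reactant at its lowest located minimum, by 5.1 kcal/mol. What does the reaction energy come to there? On the same geometries the calculation finds a reaction energy in electronic energy between the separate, relaxed molecules of the two sides at ωB97X-D/def2-TZVP//B3LYP-D3(BJ)/def2-SVP in the gas phase that comes to -14.7 kcal/mol. Set side by side for this saddle point, with the saddle point and the minima on both sides kept as optimised at B3LYP-D3(BJ)/def2-SVP, the barrier in electronic energy above the reactant at its lowest located minimum in the gas phase comes to 28.4 kcal/mol at B3LYP-D3(BJ)/def2-SVP, 33.1 kcal/mol at M06-2X/6-311+G(d,p), 33.9 kcal/mol at M06-2X/6-31G(d), 29.8 kcal/mol at PBE0-D3(BJ)/def2-TZVP, 32.4 kcal/mol at ωB97X-D/6-311+G(d,p) and 33.5 kcal/mol at ωB97X-D/def2-TZVP.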